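The bonds to be made and broken are read off `CCC[C:2]#[N+:8][CH-:9][C:4]1=[C:3]([CH3:6])CCC1>>CCC/[CH:2]=[N:8]/[CH:9]=[C:4]1/CCC[C:3]1=[CH2:6]`: H6-C6 breaks and H6-C2 forms. As drawn, from left to right, this step is a [1,6] shift of hydrogen from a methyl group, cis to the dipole on the far carbon of the vinyl group, to the nitrile carbon of a C-vinyl nitrile ylide, giving a 2-azatriene. The hydrogen H6 starts on C6, the methyl carbon attached to C3, and ends on C2, the nitrile carbon, at the other end of the chain that runs through C3, C4, C9 and N8. The atoms in between have to reorganise as well: C6-C3 rises to a double bond, C3-C4 drops to a single bond, C4-C9 rises to a double bond and C2-N8 drops from a triple to a double bond. The reactant carries a positive formal charge on N8 and a negative one on C9, and the product as drawn carries neither. A five-membered carbon ring is present on both sides, and the propyl chain stays untouched.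

What does it cost to move H6 across? How high is the saddle point, and counted from where? And how far does that figure move when the method changes on the same structures?

For the figures here, unless the sentence names something else, read every energy as electronic energy at ωB97M-V/def2-TZVP on geometries from B3LYP-D3(BJ)/def2-SVP in the gas phase and every barrier as measured from the reactant at its lowest located minimum. On that footing, the move of H6 carries a barrier that comes to 17.0 kcal/mol in electronic energy above the reactant at its lowest located minimum at ωB97M-V/def2-TZVP//B3LYP-D3(BJ)/def2-SVP in the gas phase.

Now the starting point of that count. The path has one of its own, the minimum at its reactant end. Counted from there, the same saddle point has a barrier that comes to 15.3 kcal/mol in electronic energy above the minimum at the reactant end of the path at ωB97M-V/def2-TZVP//B3LYP-D3(BJ)/def2-SVP in the gas phase.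

Next comes the method. Keep the geometries and swap only the energy calculation. Keeping the structures of the saddle point and of the minima on both sides as B3LYP-D3(BJ)/def2-SVP gave them, the barrier in electronic energy above the reactant at its lowest located minimum in the gas phase is 14.1 kcal/mol at B3LYP-D3(BJ)/def2-SVP, 15.8 kcal/mol at B3LYP-D3(BJ)/def2-TZVP, 12.7 kcal/mol at PBE0-D3(BJ)/def2-SVP, 14.3 kcal/mol at ωB97X-D/def2-SVP and 17.0 kcal/mol at ωB97M-V/def2-TZVP. Take each one against the method that supplied the structures. For the first comparison, from B3LYP-D3(BJ)/def2-SVP to B3LYP-D3(BJ)/def2-TZVP//B3LYP-D3(BJ)/def2-SVP the barrier, counted from the reactant at its lowest located minimum, rises by 1.7 kcal/mol; both barriers are in electronic energy in the gas phase. For the second, from B3LYP-D3(BJ)/def2-SVP to PBE0-D3(BJ)/def2-SVP//B3LYP-D3(BJ)/def2-SVP the barrier, counted from the reactant at its lowest located minimum, falls by 1.4 kcal/mol; both barriers are in electronic energy in the gas phase. For the third, from B3LYP-D3(BJ)/def2-SVP to ωB97X-D/def2-SVP//B3LYP-D3(BJ)/def2-SVP the barrier, counted from the reactant at its lowest located minimum, moves by 0.2 kcal/mol: the two values count as about the same; both barriers are in electronic energy in the gas phase.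

Where does the step lead? The step shows a -16.7 kcal/mol reaction energy in electronic energy between the minima at the two ends of the path at B3LYP-D3(BJ)/def2-SVP in the gas phase. The path closes with a -22.4 kcal/mol reaction energy in electronic energy between the minima at the two ends of the path at ωB97M-V/def2-TZVP//B3LYP-D3(BJ)/def2-SVP in the gas phase.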